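What bonds change in the step `C/[N:7]=[C:1](\c1ccoc1)[N:8]=[N+:6]=[N-:5]>>C[n:7]1[c:1](-c2ccoc2)[n:8][n:6][n:5]1`, and what barrier does it have? As drawn, C1 of the reactant `C/[N:7]=[C:1](/[N:8]=[N+:6]=[N-:5])c1ccoc1` bears a furan ring, attached through a ring carbon that is separated from the ring oxygen by one carbon. C1 also carries two nitrogens. N7, doubly bonded to C1, bears a methyl group. N8, singly bonded to C1, opens the azide chain of N8, N6 and N5, with a formal plus charge on N6 and a formal minus charge on N5. As drawn, from left to right, this step is an azide-tetrazole ring closure.

Reactant and product are isomers: a single molecule reorganises its bonds, and no atom enters or leaves. The two reacting ends are N7, the imine nitrogen, and N5, the terminal nitrogen of the azide. They stand at the two ends of the chain N7, C1, N8, N6, N5, so joining them closes a ring. N7-N5 forms, and it is the one new bond of the step. No bond breaks. Within the chain, C1-N8, drawn as a single bond in the reactant, gains double-bond character, and N7-C1 and N8-N6, drawn as double bonds in the reactant, drop to single bonds. The methyl group and the furan ring stay attached where they were. The product `C[n:7]1[n:5][n:6][n:8][c:1]1-c1ccoc1` is a tetrazole, with a new five-membered ring of one carbon and four nitrogens and no formal charges. N7 now bears the methyl group and two ring bonds, to C1 and to N5, and C1 bears the furan ring.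

Barriers from the reactant at its lowest located minimum, in electronic energy, in the gas phase, on geometries optimised at B3LYP-D3(BJ)/def2-SVP. Between B3LYP/def2-SVP and B3LYP-D3(BJ)/def2-SVP this step's barrier moves by -0.4 kcal/mol: from 14.1 kcal/mol to 13.7 kcal/mol. Its class, 355 steps computed alike, has a median of -0.6 kcal/mol for that change, with eight of ten from -1.0 kcal/mol to -0.5 kcal/mol: this step lies over the upper end of that span. Add the class's median to a barrier at B3LYP/def2-SVP: in eight of ten or more of these steps the sum lay within 0.4 kcal/mol of the barrier at B3LYP-D3(BJ)/def2-SVP; on a next step of the class allow for as much. This step's own sum, 13.5 kcal/mol, misses its barrier at B3LYP-D3(BJ)/def2-SVP by 0.2 kcal/mol: within the allowance.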